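`CC(C)(C)[N:4]=[N+:1]=[N-:9].C[C:5]#[C:8]Br>>CC(C)(C)[n:4]1[n:1][n:9][c:8](Br)[c:5]1C`

`C=CC[N:4]=[N+:1]=[N-:9].C[C:5]#[C:8]Br>>C=CC[n:4]1[n:1][n:9][c:8](Br)[c:5]1C`

One class holds both reactions shown: taken from left to right as drawn, either one is a 1,3-dipolar cycloaddition of an azide to an alkyne.

The single change between the two structures is the group on N4: the tert-butyl member has a tert-butyl group there, the allyl member an allyl group. On the left-hand side of each reaction stand two separate molecules. One is the azide, an open chain of three nitrogens, N4, N1 and N9, drawn with a positive charge on N1 and a negative charge on N9. The other is the same alkyne in both members, with a methyl group on C5 and bromine on C8. On the right-hand side stands one molecule, a five-membered ring of N4, N1, N9, C8 and C5, and the drawn charges are gone. Two bonds are new in both members: N4-C5 and N9-C8. The triple bond C5-C8 is gone, and C5 and C8 are joined by a ring bond. The varied group sits directly on N4, an atom whose bonds change, on both sides: at the end of the open chain on the left, and on a ring nitrogen beside C5 on the right. In the allyl member, a methylene stands between N4 and the group's carbon-carbon double bond.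

The reaction energies compared come from the single level B3LYP-D3(BJ)/def2-SVP, for the gas phase; reactants and products keep the structures optimised at B3LYP-D3(BJ)/def2-SVP, where their harmonic frequencies are computed as well; two reaction energies within 1.0 kcal/mol of each other are too close to call; otherwise the more negative one is named as the lower; a reaction energy is, for both members, the difference between the separate, relaxed molecules of the two sides, left-hand side subtracted from right-hand side; in the free energies the temperature is 298.15 K and each molecule is an ideal gas at 1 atm; two molecules end as one in both reactions: translation and rotation are given up for vibration, a loss of entropy that the free energy counts and the electronic energy does not.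

The tert-butyl member's reaction energy in electronic energy amounts to -73.6 kcal/mol, the allyl member's to -78.1 kcal/mol; the allyl member's reaction energy is the lower of the two, by 4.5 kcal/mol.

The tert-butyl member has a reaction energy of -55.8 kcal/mol in free energy, the allyl member one of -60.7 kcal/mol: a difference of 4.9 kcal/mol, and the allyl member lies lower.

The difference, the allyl member's reaction energy less the tert-butyl member's, is what a formal exchange would cost or give: the allyl member's reaction forwards together with the tert-butyl member's backwards.

As the kind of energy changes, the tert-butyl member's reaction energy shifts by +17.8 kcal/mol, the allyl member's by +17.4 kcal/mol; with its sign, the difference is -4.5 kcal/mol before and -4.9 kcal/mol after the change, 0.4 kcal/mol apart.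

Within the class (420 counted pairs from 327 reactions), signs aside, the median is 18.2 kcal/mol for a reaction energy's shift and 0.4 kcal/mol for a difference's change, and 0.8 kcal/mol bounds the change in eight pairs out of ten; 264 pairs can be ranked in electronic energy, and in free energy the ranking is unchanged in 225, reversed in none and lost, as too close, in 39; this pair was itself counted.

In the case of one more pair from this class, no correction is applied: the difference in electronic energy is taken over in free energy, and eight times out of ten that misses by 0.8 kcal/mol or less; the lower member stays the lower in 225 of 264 pairs that can be ranked; one reaction energy alone shifts by 18.2 kcal/mol in the median, at least double the 0.4 kcal/mol of a difference; agreement between the two settings is counted; the accuracy of the harmonic treatment is a separate matter.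

This pair's own difference changes by 0.4 kcal/mol between the two settings, within the rule's 0.8 kcal/mol; the ranking is the same both times: the allyl member lies lower in electronic energy and in free energy.

How often such an estimate holds was counted on some computed cases of the class; for further cases it may hold less often.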